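`CC/[N:8]=[CH:7]/[C:9]#N`

Two bonds carry this rearrangement: N8-C9 has to form and C7-C9 has to break. The starting material is `CC/[N:8]=[CH:7]/[C:9]#N`, an imine with an ethyl group on N8 and a cyano group on C7, which also holds one hydrogen. The product is `[H]/[C-:7]=[N+:8](\CC)[C:9]#N`. There the cyano carbon C9 sits on nitrogen, N8 is drawn with a positive charge and C7 with a negative one, and C7 keeps only its hydrogen and its double bond to N8. So the cyano group moves from one end of the imine double bond to the other, a shift between neighbouring atoms. The three reacting atoms, C7, N8 and C9, form a ring of three atoms at the transition state.

A chemist who sees such a scheme has a few plain questions. Do the two bonds change hand in hand, or does one of them run in front of the other? Where along the way does the top of the hill lie? How high is that hill? And how much of the energy comes back once the cyano group has arrived on nitrogen?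

Some bookkeeping comes ahead of any number. For the bonds, by bond order is meant the Wiberg bond order in the IAO basis, by charge the IAO charge. For the energies, what follows is electronic energy at B3LYP-D3(BJ)/def2-SVP in the gas phase wherever nothing else is named, with each barrier counted from the minimum at the reactant end of the path.

Now walk along the path from the imine end. A good place to stop is the middle of the stretch, where C9 is held by both of its partners, and the thing to look at is how the two contacts of C9 compare in length and in bond order. In the calculation, 49% into the stretch of the path in which the bonds change, the electronic energy at B3LYP-D3(BJ)/def2-SVP in the gas phase stands at 84.4 kcal/mol above the minimum at the reactant end of the path; N8-C9 is 1.48 Å long (bond order 0.75), C7-C9 is 1.56 Å long (0.77).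

That point invites the question of sequence. On that matter, along the path C7-C9 lags behind N8-C9.

Next comes the question of the summit. According to the computed path, the transition state lies at 61% of the stretch of the path in which the bonds change. At that summit the migration costs an 85.9 kcal/mol barrier in electronic energy above the minimum at the reactant end of the path at B3LYP-D3(BJ)/def2-SVP in the gas phase. A second energy on the same geometries gives an 88.4 kcal/mol barrier in electronic energy above the minimum at the reactant end of the path at ωB97M-V/def2-TZVP//B3LYP-D3(BJ)/def2-SVP in the gas phase.

What remains is the far side of the hill. The points to check there are whether C9 has let go of C7, what its bond to N8 looks like once the cyano group has settled, and where the energy stands. At the end of the stretch the optimised path has this to show: 100% into the stretch of the path in which the bonds change, the electronic energy at B3LYP-D3(BJ)/def2-SVP in the gas phase stands at 67.7 kcal/mol above the minimum at the reactant end of the path; N8-C9 is 1.37 Å long (bond order 1.06), C7-C9 is 2.02 Å long (0.11).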